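In `CC(=O)C[C@:5]1([Cl:8])[N:7]=[N:2]1>>CC(=O)C[C:5][Cl:8].[N:7]#[N:2]`, the reacting carbon C5 carries a chlorine atom, Cl8, and a methylene group, and that methylene group leads on to a ketone carbonyl that ends in a methyl group. As drawn, from left to right, this step is a loss of dinitrogen from a diazirine to a carbene. The reactant `CC(=O)C[C:5]1([Cl:8])[N:7]=[N:2]1` holds a three-membered ring of one carbon and two nitrogens, C5, N7 and N2, and N7 and N2 are joined by a double bond as drawn. C5 has four bonds to heavy atoms, to N7, N2, Cl8 and the methylene carbon, and it bears no hydrogen. Neither nitrogen bears a further group. The methylene carbon is the direct neighbour of C5, and the carbonyl carbon is the next atom along the chain, outside the ring. The carbonyl carbon and its oxygen carry no labels, and no bond to them changes in the step. The two hydrogens of the methylene group and the three of the methyl group likewise stand apart from the bonds that change. No atom in the drawn structures bears a formal charge. C5-Cl8 is drawn as a single bond on each side of the arrow. Two bonds break, C5-N7 and C5-N2, and no new bond forms between separate atoms, so the ring is lost and one molecule gives two. N7-N2 rises to a triple bond in the free molecule `N#N`. In `CC(=O)C[C:5][Cl:8]`, C5 now bears two groups, Cl8 and the methylene carbon. On geometries from B3LYP-D3(BJ)/def2-SVP throughout: electronic energies in the gas phase, with barriers from the reactant at its lowest located minimum. From B3LYP-D3(BJ)/def2-SVP to B3LYP-D3(BJ)/def2-TZVP this step's barrier goes from 35.6 kcal/mol to 30.0 kcal/mol: by -5.6 kcal/mol. In its class, 53 steps computed alike, the same change comes to -4.3 kcal/mol in the median and to between -5.3 kcal/mol and -3.4 kcal/mol in eight of ten: this step lies under the lower end of that span. A next step of this class computed alike: its barrier at B3LYP-D3(BJ)/def2-SVP plus the class's median, give or take 1.0 kcal/mol, is what to expect at B3LYP-D3(BJ)/def2-TZVP: it held in eight of ten or more of these steps. For this step the sum is 31.3 kcal/mol and the barrier at B3LYP-D3(BJ)/def2-TZVP 30.0 kcal/mol: 1.3 kcal/mol apart, outside the allowance; taken as it is, the barrier at B3LYP-D3(BJ)/def2-SVP misses that at B3LYP-D3(BJ)/def2-TZVP by 5.6 kcal/mol; this step is itself among the 53 steps counted.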